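What do the drawn structures alone tell us? In the reactant `C[C:4]([O:1][C@@H:5](C1OCCO1)[CH:2]=[CH2:9])=[CH2:3]` the oxygen O1 links two unsaturated arms. On one side stands C4, which carries a methyl group and a double bond to the methylene end C3. On the other side stands C5, which bears a five-membered dioxolane ring and the vinyl group made of C2 and the methylene end C9. The product `C[C:4](=[O:1])[CH2:3][CH2:9]/[CH:2]=[CH:5]\C1OCCO1` is a methyl ketone with the dioxolane ring on a carbon-carbon double bond.

Which bonds have to change to get from one to the other? C3-C9 forms and O1-C5 breaks. C4-O1 rises to a double bond, and so does C5-C2. C3-C4 drops to a single bond, and so does C2-C9. At the saddle point the reacting atoms form a ring of six atoms, in a chair shape. The saddle point and the minima on both sides were optimised at B3LYP-D3(BJ)/def2-SVP in the gas phase; every other level named below is a single point on those structures.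

How high is the climb, and counted from where? A convention has to be fixed beforehand: barriers are counted from the reactant at its lowest located minimum; unless something else is named they are given in electronic energy, in the gas phase, at B3LYP-D3(BJ)/def2-SVP. At the geometry's own level the calculation finds a barrier of 27.0 kcal/mol in electronic energy above the reactant at its lowest located minimum at B3LYP-D3(BJ)/def2-SVP in the gas phase. What does the step give back? Across the step stands a -18.4 kcal/mol reaction energy in electronic energy between the separate, relaxed molecules of the two sides at B3LYP-D3(BJ)/def2-SVP in the gas phase.

How does the number stand at another level with the same functional name? The single points yield a barrier of 28.5 kcal/mol in electronic energy above the reactant at its lowest located minimum at B3LYP/6-31G(d)//B3LYP-D3(BJ)/def2-SVP in the gas phase. As for the shift, going from B3LYP-D3(BJ)/def2-SVP to B3LYP/6-31G(d)//B3LYP-D3(BJ)/def2-SVP, in electronic energy in the gas phase, raises the barrier, counted from the reactant at its lowest located minimum, by 1.5 kcal/mol. The product side comes out with a -20.1 kcal/mol reaction energy in electronic energy between the separate, relaxed molecules of the two sides at B3LYP/6-31G(d)//B3LYP-D3(BJ)/def2-SVP in the gas phase.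

And at the third level? Here the result is a barrier of 29.4 kcal/mol in electronic energy above the reactant at its lowest located minimum at PBE0-D3(BJ)/def2-TZVP//B3LYP-D3(BJ)/def2-SVP in the gas phase. The reaction energy is answered by a -20.0 kcal/mol reaction energy in electronic energy between the separate, relaxed molecules of the two sides at PBE0-D3(BJ)/def2-TZVP//B3LYP-D3(BJ)/def2-SVP in the gas phase. Against the geometry's own level, going from B3LYP-D3(BJ)/def2-SVP to PBE0-D3(BJ)/def2-TZVP//B3LYP-D3(BJ)/def2-SVP, in electronic energy in the gas phase, raises the barrier, counted from the reactant at its lowest located minimum, by 2.5 kcal/mol.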